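`[BH3-:9][NH3+:6].C[C:3](C)=[N:2]c1c(F)c(F)c(F)c(F)c1F>>[BH2:9][NH2:6].C[CH:3](C)[NH:2]c1c(F)c(F)c(F)c(F)c1F`

`[BH3-:9][NH3+:6].C[C:3](C)=[N:2]c1ccc(C#N)cc1>>[BH2:9][NH2:6].C[CH:3](C)[NH:2]c1ccc(C#N)cc1`

The two reactions shown share their class: either one, taken from left to right as drawn, is a transfer of two hydrogens from an amine borane to an imine.

The single change between the two structures is the group on N2: a pentafluorophenyl ring in the pentafluorophenyl member, a 4-cyanophenyl ring in the 4-cyanophenyl member. The left-hand side of each reaction holds two molecules. One is the amine borane, with B9 bonded to N6, three hydrogens on each of these atoms, a formal negative charge on B9 and a formal positive charge on N6. The other is the imine, with N2 doubly bonded to C3 and two methyl groups on C3. The right-hand side also holds two molecules: a neutral boron-nitrogen compound with two hydrogens on each of B9 and N6, and a secondary amine in which N2 carries the former H6 and C3 carries the former H9. Two bonds are new on the right-hand side, H6-N2 and H9-C3. Two are gone, H6-N6 and B9-H9. C3-N2 drops to a single bond. In both members the ring is bonded through one of its carbons directly to N2, an atom whose bonds change, on the left-hand side and on the right-hand side alike; N2 stands between the ring and C3. In the pentafluorophenyl member, fluorine occupies all five remaining ring positions, two of them on the carbons next to the one bonded to N2. In the 4-cyanophenyl member, the cyano group stands on the ring carbon opposite the one bonded to N2.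

Which member has the lower, that is the more negative, reaction energy is said only for differences above 1.0 kcal/mol; either member's reaction energy is a difference between the separate, relaxed molecules of the two sides: right-hand side less left-hand side; what is compared throughout is the electronic reaction energy at B3LYP-D3(BJ)/def2-SVP; the same structures, those optimised in the gas phase, are used in both media.

Taken in the gas phase, the reaction energy is -28.9 kcal/mol in the pentafluorophenyl member's case and -30.5 kcal/mol in the 4-cyanophenyl member's; the 4-cyanophenyl member's reaction energy is the lower of the two, by 1.6 kcal/mol.

The pentafluorophenyl member has a reaction energy of -17.0 kcal/mol in a conductor-like polarizable continuum model of acetonitrile, the 4-cyanophenyl member one of -20.6 kcal/mol; the 4-cyanophenyl member's reaction energy is the lower of the two, by 3.6 kcal/mol.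

The difference, the 4-cyanophenyl member's reaction energy less the pentafluorophenyl member's, is itself a reaction energy: that of a formal exchange, the 4-cyanophenyl member's reaction run forwards and the pentafluorophenyl member's run backwards.

From the gas phase to the conductor-like model of acetonitrile, +11.9 kcal/mol is the shift of the pentafluorophenyl member's reaction energy and +9.9 kcal/mol that of the 4-cyanophenyl member's: the difference goes from -1.6 kcal/mol to -3.6 kcal/mol, a change of 2.0 kcal/mol.

The count for this class covers 151 pairs built from 125 reactions: this change of medium shifts a reaction energy by 10.8 kcal/mol and the difference within a pair by 0.5 kcal/mol, median sizes; in eight pairs out of ten the difference changes by at most 1.1 kcal/mol; of 95 pairs with a lower member in the gas phase, that member is still the lower in the conductor-like model of acetonitrile in 91, the other one in none, and the call is too close in 4; that count includes this pair.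

On a further pair from this class, the difference in the gas phase is kept as the estimate in the conductor-like model of acetonitrile, with 1.1 kcal/mol either way covering eight cases out of ten; of the 95 ranked pairs the ranking survives in 91; one reaction energy alone shifts by 10.8 kcal/mol in the median, at least double the 0.5 kcal/mol of a difference; agreement between the two settings is counted; the accuracy of the continuum model is a separate matter.

This pair: a change of 2.0 kcal/mol in the difference, outside the 1.1 kcal/mol that covers eight pairs in ten; in the gas phase as in the conductor-like model of acetonitrile, the lower reaction energy belongs to the 4-cyanophenyl member.

How often such an estimate holds was counted on some computed cases of the class; for further cases it may hold less often.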